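`C[C:3](=[O:7])/[CH:1]=[CH:5]/C(F)(F)F.CO/[CH:4]=[CH:9]\C`

Groups on the reacting atoms, as drawn. C5 carries the trifluoromethyl group and is double-bonded to C1. C1 is joined to C3, which carries a methyl group and the carbonyl oxygen O7. In the other molecule, C4 carries the methoxy group, C9 carries a methyl group, and C4 and C9 are double-bonded. The whole step is `C[C:3](=[O:7])/[CH:1]=[CH:5]/C(F)(F)F.CO/[CH:4]=[CH:9]\C>>CO[C@@H:4]1[O:7][C:3](C)=[CH:1][C@@H:5](C(F)(F)F)[C@@H:9]1C`. As drawn, from left to right, this step is a hetero-Diels-Alder reaction of a heterodiene with an alkene. C5-C9 and O7-C4 are the two new bonds. C3-O7, C5-C1 and C9-C4 each drop to a single bond, and C1-C3 rises to a double bond, leaving a six-membered ring in the product.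

The forecaster reasoned that the methoxy group should raise the filled orbital of its alkene. It also reasoned that the trifluoromethyl and carbonyl groups should lower the empty orbital of the other partner. The forecaster concluded that the frontier-orbital gap should be small and should keep the barrier down. The forecaster reasoned that two sigma bonds should replace two pi bonds, so the step should release energy. It expected less release than from an all-carbon ring closure, with a strong carbonyl pi bond given up.

Now the energies. From here on, unless the sentence names something else, read every energy as electronic energy at ωB97M-V/def2-TZVP on geometries from B3LYP-D3(BJ)/def2-SVP in the gas phase and every barrier as measured from the separated molecules. The path computed for this step runs through the exo saddle point. The calculation gives a 19.0 kcal/mol barrier in electronic energy above the separated molecules at ωB97M-V/def2-TZVP//B3LYP-D3(BJ)/def2-SVP in the gas phase. The blind forecast of 14.0 kcal/mol for the barrier in electronic energy above the separated molecules at ωB97M-V/def2-TZVP//B3LYP-D3(BJ)/def2-SVP in the gas phase was 5.0 kcal/mol too low.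

Same saddle point, other kinds of energy. Zero-point energy comes next, with a 21.0 kcal/mol barrier in electronic energy with zero-point energy above the separated molecules at ωB97M-V/def2-TZVP//B3LYP-D3(BJ)/def2-SVP in the gas phase. The enthalpy of activation is the heat content of the saddle point minus that of the starting point, meaning electronic energy plus zero-point and thermal terms and the pressure-volume term. For this kind of energy the count shows a 20.1 kcal/mol barrier in enthalpy above the separated molecules at ωB97M-V/def2-TZVP//B3LYP-D3(BJ)/def2-SVP in the gas phase. Free energy brings a 35.4 kcal/mol barrier in free energy (harmonic, 1 atm) above the separated molecules at ωB97M-V/def2-TZVP//B3LYP-D3(BJ)/def2-SVP in the gas phase. The low modes after Grimme give a 35.5 kcal/mol barrier in free energy (low modes after Grimme, 1 atm) above the separated molecules at ωB97M-V/def2-TZVP//B3LYP-D3(BJ)/def2-SVP in the gas phase. With the other standard state, the two treatments show a 33.5 kcal/mol barrier in free energy (harmonic, 1 M) above the separated molecules at ωB97M-V/def2-TZVP//B3LYP-D3(BJ)/def2-SVP in the gas phase and a 33.7 kcal/mol barrier in free energy (low modes after Grimme, 1 M) above the separated molecules at ωB97M-V/def2-TZVP//B3LYP-D3(BJ)/def2-SVP in the gas phase.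

Next, the zero of the count. Moving it to the complex, the calculation has a 25.1 kcal/mol barrier in electronic energy above the complex of the two partners at ωB97M-V/def2-TZVP//B3LYP-D3(BJ)/def2-SVP in the gas phase. The Grimme free energy from that zero comes to a 28.2 kcal/mol barrier in free energy (low modes after Grimme, 1 atm) above the complex of the two partners at ωB97M-V/def2-TZVP//B3LYP-D3(BJ)/def2-SVP in the gas phase. Counted from the complex of the two partners the barrier in electronic energy at B3LYP-D3(BJ)/def2-SVP in the gas phase is 9.1 kcal/mol higher than counted from the separated molecules. Keep basis-set superposition in mind: with a double-zeta basis, partners that sit close use each other's basis functions, so the complex and the saddle point both come out a few kcal/mol too low relative to the separated molecules.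

Now where the step leads. The step has a -40.2 kcal/mol reaction energy in electronic energy between the separate, relaxed molecules of the two sides at ωB97M-V/def2-TZVP//B3LYP-D3(BJ)/def2-SVP in the gas phase. The blind forecast of -22.0 kcal/mol for the reaction energy in electronic energy between the separate, relaxed molecules of the two sides at ωB97M-V/def2-TZVP//B3LYP-D3(BJ)/def2-SVP in the gas phase was 18.2 kcal/mol too high. The minima show a -34.1 kcal/mol reaction energy in electronic energy between the minima at the two ends of the path at ωB97M-V/def2-TZVP//B3LYP-D3(BJ)/def2-SVP in the gas phase. The optimised path shows a -31.0 kcal/mol reaction energy in electronic energy between the minima at the two ends of the path at B3LYP-D3(BJ)/def2-SVP in the gas phase.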